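`CO[C:3]([O:8][C@@H:7](C1CC1)[CH:6]=[CH2:2])=[CH2:4]`

Two bonds carry this step: C4-C2 forms and O8-C7 breaks. The starting material is `CO[C:3]([O:8][C@@H:7](C1CC1)[CH:6]=[CH2:2])=[CH2:4]`. In it C3 holds a methoxy group, the oxygen O8 and the methylene end C4. O8 is tied to C7, which bears the cyclopropyl ring and the vinyl group made of C6 and C2. The product is `CO[C:3](=[O:8])[CH2:4][CH2:2]/[CH:6]=[CH:7]/C1CC1`, a methyl ester with a chain that ends in an alkene next to the cyclopropyl ring.

Read around the atoms and the other changes can be seen in the drawings. C3-O8 rises to a double bond and becomes the ester carbonyl. C7-C6 rises to a double bond as well. C4-C3 drops to a single bond, and C6-C2 drops to a single bond. The stereocentre at C7 is gone in the product, and a trans alkene stands in its place.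

At the saddle point the reacting atoms form a ring of six, and its shape is a chair. That structure, and the minima on both sides of it, were optimised at B3LYP-D3(BJ)/def2-SVP; every other level is a single point on those structures.

For somebody who plans to use such a rearrangement, the questions are plain. How high is the barrier? How does the figure differ when another level is named beside it? And what does the reaction energy come to at each level?

A word on conventions: what follows is electronic energy at B3LYP-D3(BJ)/def2-SVP in the gas phase wherever nothing else is named, with each barrier counted from the reactant at its lowest located minimum.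

For the climb to the chair, the barrier in electronic energy above the reactant at its lowest located minimum in the gas phase, always with the saddle point and the minima on both sides as optimised at B3LYP-D3(BJ)/def2-SVP, comes to 17.8 kcal/mol at B3LYP-D3(BJ)/def2-SVP, 15.8 kcal/mol at B3LYP-D3(BJ)/def2-TZVP, 23.8 kcal/mol at M06-2X/6-31G(d), 18.7 kcal/mol at PBE0-D3(BJ)/def2-TZVP and 21.5 kcal/mol at ωB97X-D/6-311+G(d,p).

Now the reaction energies, in the same order of levels. The geometry's own level yields a reaction energy of -36.7 kcal/mol in electronic energy between the separate, relaxed molecules of the two sides at B3LYP-D3(BJ)/def2-SVP in the gas phase. Next stands a reaction energy of -37.3 kcal/mol in electronic energy between the separate, relaxed molecules of the two sides at B3LYP-D3(BJ)/def2-TZVP//B3LYP-D3(BJ)/def2-SVP in the gas phase. The third entry is a reaction energy of -36.0 kcal/mol in electronic energy between the separate, relaxed molecules of the two sides at M06-2X/6-31G(d)//B3LYP-D3(BJ)/def2-SVP in the gas phase. Then comes a reaction energy of -38.7 kcal/mol in electronic energy between the separate, relaxed molecules of the two sides at PBE0-D3(BJ)/def2-TZVP//B3LYP-D3(BJ)/def2-SVP in the gas phase. The series closes with a reaction energy of -39.5 kcal/mol in electronic energy between the separate, relaxed molecules of the two sides at ωB97X-D/6-311+G(d,p)//B3LYP-D3(BJ)/def2-SVP in the gas phase.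

What remains are the shifts of the barrier against the geometry's own level. Going from B3LYP-D3(BJ)/def2-SVP to B3LYP-D3(BJ)/def2-TZVP//B3LYP-D3(BJ)/def2-SVP, in electronic energy in the gas phase, lowers the barrier, counted from the reactant at its lowest located minimum, by 2.0 kcal/mol. Going from B3LYP-D3(BJ)/def2-SVP to M06-2X/6-31G(d)//B3LYP-D3(BJ)/def2-SVP, in electronic energy in the gas phase, raises the barrier, counted from the reactant at its lowest located minimum, by 6.0 kcal/mol. Going from B3LYP-D3(BJ)/def2-SVP to PBE0-D3(BJ)/def2-TZVP//B3LYP-D3(BJ)/def2-SVP, in electronic energy in the gas phase, moves the barrier, counted from the reactant at its lowest located minimum, by 0.9 kcal/mol, which counts as about the same. Going from B3LYP-D3(BJ)/def2-SVP to ωB97X-D/6-311+G(d,p)//B3LYP-D3(BJ)/def2-SVP, in electronic energy in the gas phase, raises the barrier, counted from the reactant at its lowest located minimum, by 3.6 kcal/mol.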